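`O=C[c:6]1[cH:1][cH:3]o[cH:9]1.c1csc([CH:5]=[O:8])c1>>O=C[C:6]1=[CH:1][C@H:3]2O[C@@H:9]1[C@@H:5](c1cccs1)[O:8]2`

As drawn, a furan ring bearing a formyl group meets the aldehyde group of a thiophene carbaldehyde. Two bonds form, C9-C5 and C3-O8, and they close an oxygen-bridged bicyclic acetal that keeps the thienyl group and the formyl group. No bond breaks. The reacting atoms make a ring of six atoms at the endo transition state. For the furan and the thiophene aldehyde, at the reactant end of the path the two partners lie side by side in one complex.

Atom by atom, the IAO charge, at B3LYP-D3(BJ)/def2-SVP, in e at the reactant end of the path, then at the transition state, then at the product end: C9 0.05, 0.04, 0.07; C6 -0.11, -0.05, -0.05; C1 -0.19, -0.16, -0.13; C3 0.04, 0.19, 0.26; C5 0.24, 0.11, 0.07; O8 -0.40, -0.46, -0.40.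

C5 is the carbon of the aldehyde group on the thiophene ring, joined to the carbonyl oxygen O8 and to the thienyl carbon next to sulfur; among the labelled atoms C5 has become more negative by 0.13 e on the way to the transition state, more than any other. C3 is a ring carbon of the furan next to the ring oxygen, on the side remote from the formyl group, and it is the atom that O8 attacks; on the way to the transition state C3 has become more positive by 0.15 e: the largest such shift among the labelled atoms. Of the whole shift in charge on the labelled atoms the larger part lies before the transition state.

Bond by bond, the Wiberg order (IAO basis, at B3LYP-D3(BJ)/def2-SVP) at the reactant end of the path, the transition state, the product end: C9-C5 0.01, 0.56, 0.92; C3-O8 0.01, 0.42, 0.90; C6-C1 1.22, 1.54, 1.77; C9-C6 1.52, 1.16, 0.98; C1-C3 1.65, 1.22, 0.98; C5-O8 1.83, 1.30, 0.95.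

A synchronicity of 1 would mean that the bonds that form or break (C9-C5 and C3-O8) have all gone through the same share of their change in bond order at the transition state; it is 0.87, and the bonds that only change their order are not counted in it. The Wiberg orders of an atom's own changing bonds, summed at the reactant end of the path, then at the transition state, then at the product end: C5 (C9-C5 and C5-O8): 1.84, 1.86, 1.87, with less than 0.10 between the three; C3 (C3-O8 and C1-C3): 1.66, 1.64, 1.88, with a value at the transition state that is neither its lowest nor its highest by as much as 0.10.

For the addition of the aldehyde group across the furan ring, the calculation gives a barrier of 27.7 kcal/mol in electronic energy above the separated molecules at ωB97M-V/def2-TZVP//B3LYP-D3(BJ)/def2-SVP in the gas phase.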